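What does `C[C:5]1([C-:4]=[NH2+:6])[NH:2]NC1=O` look like to somebody who sees nothing but the drawing? The forecaster thought of the exocyclic carbon C4 as a carbene centre with an amino group on it. It reasoned that C4 holds a lone pair and an empty orbital. It pictured N6 feeding electrons into that empty orbital.

What must change can be read off the labelled reaction `C[C:5]1([C-:4]=[NH2+:6])C(=O)N[NH:2]1>>C[c:5]1c(=O)[nH][nH:2][c:4]1[NH2:6]`. C5 is a member of a four-membered ring and carries a methyl group and C4. N2 is the ring nitrogen attached to C5. N2-C5 breaks and N2-C4 forms, so C4 enters the ring and the product `C[c:5]1[c:4]([NH2:6])[nH:2][nH]c1=O` has a ring of five atoms. The three reacting atoms N2, C4 and C5 make up a three-membered ring at the transition state.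

How high should the barrier be? The forecaster reasoned that a shift of a neighbouring group toward a carbene centre should be easy. It thought that the lone pair on the migrating nitrogen would help the bridged arrangement. Against this, the forecaster argued that the amino group on C4 would steady the carbene and make its empty orbital slower to accept. The forecaster concluded that this counterweight would keep the barrier from vanishing.

Where on the path should the saddle point lie? The forecaster expected the step to release much energy through the growth of the ring and the conjugated product. It inferred that the transition state should therefore look like the reactant. N2 was expected to stay close to C5, and the forecaster pictured the new contact to C4 as still long.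

What has to be known to test this? The geometry comes up for inspection to begin with. The starting structure shows an N2-C5 distance of 1.51 Å at the reactant end of the path. At the saddle point the calculation gives 2.25 Å for N2-C4 and 2.04 Å for N2-C5 at the transition state. The new bond ends at an N2-C4 distance of 1.40 Å at the product end of the path.

Distances alone do not tell how far each bond has gone, and a convention is needed: by bond order is meant the Wiberg bond order in the IAO basis, by charge the IAO charge, at B3LYP-D3(BJ)/def2-SVP. The calculation finds that N2-C5 has made 49% of its change in bond order at the transition state, and that N2-C4 has made 22% of its change in bond order. As for the pair, on average the two forming and breaking bonds stand at 36% of their change in bond order. On the sequence, along the path N2-C5 changes before N2-C4, and the path runs in one stage.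

Does charge build up on the migrating nitrogen? The calculation gives -0.33 e on N2 at the reactant end of the path and then -0.36 e on N2 at the transition state.

Now the energies, which need a convention of their own: barriers are counted from the minimum at the reactant end of the path; unless something else is named they are given in electronic energy, in the gas phase, at M06-2X/def2-TZVP//B3LYP-D3(BJ)/def2-SVP. For the whole step the calculation gives a reaction energy of -65.4 kcal/mol in electronic energy between the minima at the two ends of the path at M06-2X/def2-TZVP//B3LYP-D3(BJ)/def2-SVP in the gas phase. The climb to the saddle point comes out as a barrier of 40.4 kcal/mol in electronic energy above the minimum at the reactant end of the path at M06-2X/def2-TZVP//B3LYP-D3(BJ)/def2-SVP in the gas phase.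

What became of each guess? On the place of the saddle point, the blind forecast that the transition state would be early holds: the saddle point is early. On the new bond, the blind forecast of 2.05 Å for N2-C4 at the transition state came out 0.20 Å too short. On the old bond, the forecast of 1.62 Å for N2-C5 came out 0.42 Å too short. On the height, the blind forecast of 10.0 kcal/mol for the barrier in electronic energy above the minimum at the reactant end of the path at M06-2X/def2-TZVP//B3LYP-D3(BJ)/def2-SVP in the gas phase came out 30.4 kcal/mol too low.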